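Start with what the drawing itself allows: `O=c1o[cH:5][cH:1][cH:9][cH:2]1.NC(=O)[CH:7]=[CH2:8]>>NC(=O)[C@@H:7]1[C@@H:5]2OC(=O)[C@@H:2]([CH:9]=[CH:1]2)[CH2:8]1`. What sits on the reacting atoms? C5 carries the ring oxygen, C2 is joined to the ring carbonyl carbon, C7 bears the amide group, and C8 is a plain methylene end. Which bonds have to change? C2-C8 and C5-C7 form, C8-C7, C1-C5 and C2-C9 drop to single bonds, and C9-C1 rises to a double bond.

As drawn, from left to right, this step is a Diels-Alder reaction of a 2-pyrone with an alkene.

What can be said of the height of the climb before any calculation? Only an expectation. The forecaster reasoned that disrupting the pyrone ring would cost more than engaging an open diene, and it expected that cost to raise the barrier and trim the energy released. The forecaster judged the amide a milder activator than an ester or a nitrile. The barrier should also feel the unsubstituted terminal carbon C8. The forecaster reasoned that the rigid bicyclic framework would be gained at the price of the ring's stabilisation.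

Before any number can answer this, its terms have to be fixed. Here the level is ωB97M-V/def2-TZVP//B3LYP-D3(BJ)/def2-SVP in the gas phase, energies are told in electronic energy and a barrier is measured from the separated molecules, save where something else is named.

How high, then, is the saddle point? The calculation places it at a 17.7 kcal/mol barrier at ωB97M-V/def2-TZVP//B3LYP-D3(BJ)/def2-SVP in the gas phase, in electronic energy, above the separated molecules. As to that height, the blind forecast of 23.0 kcal/mol for the barrier in electronic energy above the separated molecules at ωB97M-V/def2-TZVP//B3LYP-D3(BJ)/def2-SVP in the gas phase lies 5.3 kcal/mol over the calculated value.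

Is this the barrier, or one barrier among several? The same saddle point has to be asked again in each kind of energy. With zero-point energy, the answer is a 19.8 kcal/mol barrier at ωB97M-V/def2-TZVP//B3LYP-D3(BJ)/def2-SVP in the gas phase, in electronic energy with zero-point energy, above the separated molecules. Enthalpy comes next, with an 18.7 kcal/mol barrier at ωB97M-V/def2-TZVP//B3LYP-D3(BJ)/def2-SVP in the gas phase, in enthalpy, above the separated molecules. For free energy, the calculation arrives at a 33.4 kcal/mol barrier at ωB97M-V/def2-TZVP//B3LYP-D3(BJ)/def2-SVP in the gas phase, in free energy (harmonic, 1 atm), above the separated molecules.

That figure leans on a harmonic picture of every vibration, so what happens to the soft ones? Grimme's treatment of low modes gives each vibration an entropy between that of a harmonic oscillator and that of a free rotor, the softer the vibration the closer to the rotor, while zero-point energy and enthalpy stay harmonic. This treatment yields a 33.9 kcal/mol barrier at ωB97M-V/def2-TZVP//B3LYP-D3(BJ)/def2-SVP in the gas phase, in free energy (low modes after Grimme, 1 atm), above the separated molecules.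

The standard state is still open. The harmonic treatment now comes to a 31.5 kcal/mol barrier at ωB97M-V/def2-TZVP//B3LYP-D3(BJ)/def2-SVP in the gas phase, in free energy (harmonic, 1 M), above the separated molecules. Grimme's low modes bring a 32.0 kcal/mol barrier at ωB97M-V/def2-TZVP//B3LYP-D3(BJ)/def2-SVP in the gas phase, in free energy (low modes after Grimme, 1 M), above the separated molecules.

Must the count start at the separated molecules? The two partners also form a complex at the reactant end of the path, and from that minimum the climb is a 24.9 kcal/mol barrier at ωB97M-V/def2-TZVP//B3LYP-D3(BJ)/def2-SVP in the gas phase, in electronic energy, above the complex of the two partners. The same zero in free energy yields a 29.4 kcal/mol barrier at ωB97M-V/def2-TZVP//B3LYP-D3(BJ)/def2-SVP in the gas phase, in free energy (harmonic, 1 M), above the complex of the two partners.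

Where does the step lead? It comes out at a reaction energy of -30.9 kcal/mol at ωB97M-V/def2-TZVP//B3LYP-D3(BJ)/def2-SVP in the gas phase, in electronic energy, between the separate, relaxed molecules of the two sides.

The blind forecast of -22.0 kcal/mol for the reaction energy in electronic energy between the separate, relaxed molecules of the two sides at ωB97M-V/def2-TZVP//B3LYP-D3(BJ)/def2-SVP in the gas phase lies 8.9 kcal/mol over the calculated value.

The path shows a reaction energy of -23.7 kcal/mol at ωB97M-V/def2-TZVP//B3LYP-D3(BJ)/def2-SVP in the gas phase, in electronic energy, between the minima at the two ends of the path.

The calculation also records a reaction energy of -17.5 kcal/mol at B3LYP-D3(BJ)/def2-SVP in the gas phase, in electronic energy, between the minima at the two ends of the path.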